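Begin with what the forecaster could see, and what not. It saw the structures, the bonds that change, the level and the medium. It saw no number of the calculation. Here is the reaction as drawn: `C[N:3]([Cl:7])[B-:1]1([CH2:5]c2ccccc2)OCCO1>>C[N:3]([B:1]1OCCO1)[CH2:5]c1ccccc1.[Cl-:7]`.

As drawn, from left to right, this step is a shift of carbon from boron to nitrogen with loss of chloride.

Read the left side with me. What is bonded to boron? Four atoms: two oxygens of a five-membered ring, the benzyl carbon C5 and the nitrogen N3, and that gives B1 a formal negative charge. N3 also carries a methyl group and Cl7. On the right, B1 keeps its ring and has three neighbours, N3 holds C5 and the methyl group, and chloride stands alone. Which bonds change, then? C5-N3 forms, while C5-B1 breaks and N3-Cl7 breaks.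

What would someone with only this drawing make of it? The forecaster expected a facile step. It reasoned that C5 is benzylic, so the ring should stabilise the partial positive character developing there. The forecaster argued that chloride would depart readily and that a polar ether continuum would solvate it well. It judged the driving force to be large. An anionic four-coordinate boron was thought to become a neutral three-coordinate one with a strong boron-nitrogen interaction, and a weak nitrogen-chlorine bond should be traded for a strong carbon-nitrogen bond. The forecaster concluded that these features should keep the barrier moderate.

And the saddle point? The forecaster expected the carbon-boron bond to be stretched only modestly from its starting value. It expected the carbon-nitrogen bond to be still long at that point, short of the final single bond. The forecaster concluded that the balance of those two stretches would make the geometry central.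

Now to the calculation, and to the height of the climb. The setting, unless another is named: electronic energy, ωB97M-V/def2-TZVP//B3LYP-D3(BJ)/ma-def2-SVP (with p functions on hydrogen), a conductor-like polarizable continuum model of tetrahydrofuran, with a barrier measured from the minimum at the reactant end of the path; the geometries were optimised in that medium too. What do the energies come to? One set of structures, the saddle point and the minima on both sides as optimised at B3LYP-D3(BJ)/ma-def2-SVP (with p functions on hydrogen), gives a barrier in electronic energy above the minimum at the reactant end of the path in a conductor-like polarizable continuum model of tetrahydrofuran of 8.5 kcal/mol at B3LYP-D3(BJ)/ma-def2-SVP (with p functions on hydrogen), 19.7 kcal/mol at M06-2X/def2-TZVP, 15.3 kcal/mol at PBE0-D3(BJ)/def2-TZVP, 18.1 kcal/mol at ωB97X-D/def2-TZVP and 19.7 kcal/mol at ωB97M-V/def2-TZVP. The blind forecast of 13.0 kcal/mol for the barrier in electronic energy above the minimum at the reactant end of the path at ωB97M-V/def2-TZVP//B3LYP-D3(BJ)/ma-def2-SVP (with p functions on hydrogen) in a conductor-like polarizable continuum model of tetrahydrofuran turned out 6.7 kcal/mol too low.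

What lies at the other end of the path? The step comes with a -64.4 kcal/mol reaction energy in electronic energy between the minima at the two ends of the path at ωB97M-V/def2-TZVP//B3LYP-D3(BJ)/ma-def2-SVP (with p functions on hydrogen) in a conductor-like polarizable continuum model of tetrahydrofuran.

Now turn to the structures. The saddle point carries a single imaginary frequency of 315i cm-1, and N3-Cl7 makes up 58% of the stretching of the three forming and breaking bonds in the imaginary mode. C5-N3 makes up 17% of the stretching of the three forming and breaking bonds in the imaginary mode, and C5-B1 makes up 25% of the stretching of the three forming and breaking bonds in the imaginary mode.

Take the new bond to nitrogen. The path ends with C5-N3 measuring 1.45 Å at the product end of the path. The calculation has C5-N3 measuring 2.34 Å at the transition state. The forecast of 2.02 Å for C5-N3 turned out 0.32 Å too short.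

Next comes the bond that boron gives up. The path opens with C5-B1 measuring 1.67 Å at the reactant end of the path, and the optimised structure has C5-B1 measuring 1.84 Å at the transition state. The forecast of 1.74 Å for C5-B1 turned out 0.10 Å too short, which counts as a hit.

What about the chlorine? The starting structure has N3-Cl7 measuring 1.83 Å at the reactant end of the path, and the optimised saddle point has N3-Cl7 measuring 2.37 Å at the transition state.

Now for bond orders and charges: by bond order is meant the Wiberg bond order in the IAO basis, by charge the IAO charge, at B3LYP-D3(BJ)/ma-def2-SVP (with p functions on hydrogen). The calculation assigns a bond order of 0.22 for C5-N3 at the transition state, a bond order of 0.55 for C5-B1 and a bond order of 0.39 for N3-Cl7. Then there is the link between nitrogen and boron, with a bond order of 1.01 for N3-B1. The bond order of C5-B1 at the transition state, 0.55, is larger than that of N3-Cl7, 0.39.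

Where does the charge go? The chlorine starts with a charge of -0.14 e on Cl7 at the reactant end of the path, and the saddle point puts a charge of -0.62 e on Cl7 at the transition state. The nitrogen starts with a charge of -0.35 e on N3 at the reactant end of the path, and the saddle point puts a charge of -0.23 e on N3 at the transition state.

How far has each bond come? C5-N3 has made 21% of its change in bond order, and C5-B1 has made 33% of its change in bond order. N3-Cl7 has made 56% of its change in bond order. Set those beside each other: N3-Cl7 is further along than C5-N3 at the transition state, and N3-Cl7 is further along than C5-B1 at the transition state. The three forming and breaking bonds have made 37% of their change in bond order on average at the transition state. The blind forecast that the transition state would be central does not hold: the saddle point is early.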